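`CC(C)(C)[N+:6](=[CH2:9])[O-:8].CC[C:5]#[CH:1]`

Five atoms make up the ring in which the bonds change: C9, N6 and O8 from one partner, C1 and C5 from the other. The reaction as drawn is `CC(C)(C)[N+:6](=[CH2:9])[O-:8].CC[C:5]#[CH:1]>>CC[C:5]1=[CH:1][CH2:9][N:6](C(C)(C)C)[O:8]1`. The step drawn here, read from left to right, is a 1,3-dipolar cycloaddition of a nitrone to an alkyne.

Start with what the drawing tells a working chemist. In the nitrone `[CH2:9]=[N+:6]([O-:8])C(C)(C)C`, N6 carries the tert-butyl group and the positive charge, O8 carries the negative charge, and C9 is a methylene end joined to N6 by a double bond. The alkyne `[CH:1]#[C:5]CC` is terminal: C1 holds the alkyne hydrogen and C5 holds the ethyl group. Two new bonds have to form, C9-C1 and O8-C5. The product is `CC[C:5]1=[CH:1][CH2:9][N:6](C(C)(C)C)[O:8]1`. Counting round its ring from oxygen gives O8, C5, C1, C9, N6 and back to O8. The ethyl group ends up on the ring carbon next to oxygen, and the tert-butyl group stays on nitrogen. C9-N6 drops to a single bond. C1-C5 is drawn triple on the left and double on the right.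

What the drawing leaves open is how the energy runs along the way and where the highest point falls. For reading on, what follows is electronic energy at B3LYP-D3(BJ)/def2-SVP in the gas phase, with each barrier counted from the complex of the two partners, wherever nothing else is named. Likewise, bond orders are Wiberg bond orders in the IAO basis.

Take the gap between C9 and C1 and the gap between O8 and C5: at 4% of the stretch of the path in which the bonds change, the electronic energy at B3LYP-D3(BJ)/def2-SVP in the gas phase is 7.0 kcal/mol above the complex of the two partners, with C9-C1 at 2.67 Å (bond order 0.06), O8-C5 at 2.52 Å (0.06).

Where does the transition state lie? The transition state is reached at 41% of the stretch of the path in which the bonds change.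

How far have the two new bonds come at the transition state? The two forming bonds have made 32% of their change in bond order at the transition state, on average: by that measure (under 40% early, over 60% late) it is early; where it lies on the way, in per cent of the stretch, is another measure.

How high is the climb? The calculation puts it at a 15.5 kcal/mol barrier at B3LYP-D3(BJ)/def2-SVP in the gas phase, in electronic energy, above the complex of the two partners. Next to that figure stands an 18.4 kcal/mol barrier at ωB97M-V/def2-TZVP//B3LYP-D3(BJ)/def2-SVP in the gas phase, in electronic energy, above the complex of the two partners.

The path has a single stage.

Back to C9 and C1, and to O8 and C5: at 100% of the stretch of the path in which the bonds change, the electronic energy at B3LYP-D3(BJ)/def2-SVP in the gas phase is 31.6 kcal/mol below the complex of the two partners, with C9-C1 at 1.54 Å (bond order 0.99), O8-C5 at 1.44 Å (0.98).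

At 100% of that stretch the path is not yet at its end: the energy there lies 11.2 kcal/mol above the minimum at the product end of the path. The step comes out with a reaction energy of -42.8 kcal/mol at B3LYP-D3(BJ)/def2-SVP in the gas phase, in electronic energy, between the minima at the two ends of the path.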